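In `C[C:3]#[CH:6].CCC[S:4][OH:9]>>CCC[S@:4]([C:3](C)=[CH2:6])=[O:9]`, the triple bond between C3 and C6 belongs to propyne: a methyl group sits on C3, and C6 is the terminal carbon, bearing one hydrogen. The second molecule is propanesulfenic acid, in which S4 carries an unbranched propyl group and a single bond to O9, and O9 bears H9. Two bonds form and one breaks: the O9-H9 bond breaks, H9 passes to C6 in the new C6-H9 bond, and S4 attaches to the methyl-bearing carbon in the new C3-S4 bond. In the product, C3 bears the sulfur and is joined to C6 by a double bond, and C6 now holds two hydrogens. S4 is drawn with a double bond to oxygen and has the propyl group and C3 as its two carbon neighbours, and the drawing assigns it a definite configuration.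

Of this reaction's class 38 reactions are computed by us and summarised on a card (the numbers of one class's reactions, counted together); each is, as drawn, a syn addition of a sulfenic acid to an alkyne over five centres, giving the vinyl sulfoxide; all of them pair ethyne or a terminal alkyne with methanesulfenic acid or another sulfenic acid; they have 5 to 9 non-hydrogen atoms in all. Among the card's reactions the group on the triple bond and the group on the sulfur of a sulfenic acid change. At ωB97M-V/def2-TZVP//B3LYP-D3(BJ)/def2-SVP in the gas phase, all energies are electronic; a barrier counts from the separated molecules. The card's barriers have a median of 13.2 kcal/mol; eight of ten lie between 8.6 kcal/mol and 15.7 kcal/mol. Estimating each member by the median of all the others gives a mean absolute error of 1.9 kcal/mol, and 61% of the members come out within two kcal/mol. The card's estimate for this reaction, made without it, comes to 13.1 kcal/mol. For this reaction the calculation gives a barrier of 14.0 kcal/mol. Among the card's barriers this one lies inside the span that holds eight of ten. At 0.9 kcal/mol too low, the estimate's miss is smaller than the card's mean error of 1.9 kcal/mol. At the saddle point, C6-H9 spans 1.43 Å to 1.59 Å over the card's middle eight tenths, is estimated at 1.46 Å and calculated at 1.44 Å; C3-S4 spans 2.32 Å to 2.42 Å over the card's middle eight tenths, is estimated at 2.38 Å and calculated at 2.39 Å; O9-H9 spans 1.08 Å to 1.17 Å over the card's middle eight tenths, is estimated at 1.15 Å and calculated at 1.17 Å.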